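The step as drawn is `C[C:1](=O)[O:6]/[C:3](C)=[N:2]/C1CC1>>C[C:1](=O)[N:2](C1CC1)[C:3](C)=[O:6]`. N2-C1 forms. O6-C1 breaks. As drawn, from left to right, this step is a Mumm rearrangement.

The reactant, `C[C:1](=O)[O:6]/[C:3](C)=[N:2]/C1CC1`, has an acetyl group on oxygen: C1 carries a methyl group and a doubly bonded oxygen, and a single bond joins it to O6. O6 is in turn bonded to C3, which bears a methyl group of its own and is doubly bonded to N2. The remaining substituent on N2 is a cyclopropyl group, and N2 has no bond to C1 on this side. The product, `C[C:1](=O)[N:2]([C:3](C)=[O:6])C1CC1`, is an imide: N2 is bonded to the cyclopropyl group, to C1 and to C3, and two acetyl groups share that nitrogen. C1 passes from O6 to N2. O6 now stands on C3 alone, as a carbonyl oxygen, where in the reactant it linked two carbons. C3-O6 rises to a double bond, and C3-N2 drops to a single bond. Neither molecule carries a formal charge.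

The energies are electronic, in the gas phase; reaction energies are differences between the reactant and the product, each at its lowest located minimum; both levels are run on one set of geometries, from B3LYP-D3(BJ)/def2-SVP. From B3LYP/def2-SVP to B3LYP-D3(BJ)/def2-SVP this step's reaction energy goes from -11.7 kcal/mol to -14.8 kcal/mol: a shift of -3.1 kcal/mol. Among the 147 steps counted for this class, the shift has a median of -2.5 kcal/mol, eight of ten from -3.3 kcal/mol to -1.1 kcal/mol; among those counted, this step lies inside that span. Given a further step of the class, take 2.5 kcal/mol off the value at B3LYP/def2-SVP, and the result estimates that step's reaction energy at B3LYP-D3(BJ)/def2-SVP, with a margin of 1.4 kcal/mol (how far that span reaches from its median); such a margin covers the move from one level to the other and says nothing of the error left at the second. On this step: -11.7 kcal/mol less 2.5 kcal/mol gives -14.2 kcal/mol; the calculation at B3LYP-D3(BJ)/def2-SVP has -14.8 kcal/mol, 0.6 kcal/mol away, inside the margin.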